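The forecaster could see the two drawn structures, the bonds that change and the s-cis shape asked about. It could see no energy, no length and no bond order from the calculation.

What do the structures say? The reactant is `CCOC(=O)/[CH:3]=[CH:2]/[CH2:1][O:6][C:7]#[N:5]` and the product is `CCOC(=O)[C@H:3]([CH:2]=[CH2:1])[N:5]=[C:7]=[O:6]`. The ester group stands on C3 on both sides. In the reactant, the methylene carbon C1 is joined through O6 to the cyano carbon C7, which carries N5 at its end. In the product, N5 is bonded to C3, and C1 is the free end of a vinyl group. N5-C3 forms. O6-C1 breaks. C1-C2 and O6-C7 rise to double bonds, C2-C3 drops to a single bond, and C7-N5 drops from a triple to a double bond. The reacting atoms C3, C2, C1, O6, C7 and N5 close a ring of six atoms at the transition state.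

How long did the forecaster think the two partial bonds would be? The forecaster reasoned that the linear cyanate fragment would keep both partial bonds long. It expected the ester group to draw electron density from C3, so that the nitrogen end would lag there and the forming bond would be the longer of the two. The breaking bond at C1 was expected to advance normally.

How high a climb did it foresee? The forecaster thought that the s-cis arrangement would add some cost to the barrier. It also expected the ester group to make the transition state more demanding, while the greater stability assumed for the product should keep the rearrangement accessible.

Where on the path did it put the transition state? The forecaster judged that the release of energy would leave the geometry largely untouched. With the two partial bonds expected to differ only slightly in length, it concluded that the transition state would be central.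

Now the calculation, beginning with the breaking bond. The optimised structures have O6-C1 measuring 1.46 Å at the reactant end of the path and O6-C1 measuring 2.03 Å at the transition state. For this distance, the forecast of 2.02 Å for O6-C1 came out 0.01 Å too short, which counts as a hit.

The forming bond comes next. The saddle point shows N5-C3 measuring 2.41 Å, and the same pair of atoms ends as N5-C3 measuring 1.43 Å at the product end of the path. The blind forecast of 2.20 Å for N5-C3 at the transition state came out 0.21 Å too short.

How high is the barrier? A word on conventions: unless something else is named, an energy here is an electronic energy at ωB97M-V/def2-TZVP on geometries from B3LYP-D3(BJ)/def2-SVP in the gas phase, and a barrier is counted from the minimum at the reactant end of the path. The climb comes out as a barrier of 20.5 kcal/mol in electronic energy above the minimum at the reactant end of the path at ωB97M-V/def2-TZVP//B3LYP-D3(BJ)/def2-SVP in the gas phase. On the energy, then, the blind forecast of 28.0 kcal/mol for the barrier in electronic energy above the minimum at the reactant end of the path at ωB97M-V/def2-TZVP//B3LYP-D3(BJ)/def2-SVP in the gas phase came out 7.5 kcal/mol too high. The other end of the path lies at a reaction energy in electronic energy between the minima at the two ends of the path at ωB97M-V/def2-TZVP//B3LYP-D3(BJ)/def2-SVP in the gas phase that comes to -25.0 kcal/mol.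

How far have the bonds come at the saddle point? Here by bond order is meant the Wiberg bond order in the IAO basis, by charge the IAO charge, at B3LYP-D3(BJ)/def2-SVP. In the computed bond orders, O6-C1 has made 60% of its change in bond order at the transition state, while N5-C3 has made 18% of its change in bond order. Over the pair, the two forming and breaking bonds have made 39% of their change in bond order on average. As to the position on the path, the blind forecast that the transition state would be central does not hold: this is an early transition state.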